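`O=[S:9]1(=O)[CH2:1][CH:6]=[CH:5][C@H:4]1c1ccc(Br)cc1>>O=[S:9]=O.Brc1ccc(/[CH:4]=[CH:5]/[CH:6]=[CH2:1])cc1`

`O=[S:9]1(=O)[CH2:1][CH:6]=[CH:5][C@@H:4]1Cc1ccccc1>>O=[S:9]=O.c1ccc(C/[CH:4]=[CH:5]/[CH:6]=[CH2:1])cc1`

One class holds both reactions shown: taken from left to right as drawn, either one is a cheletropic loss of sulfur dioxide from a 3-sulfolene to a diene.

The two reactions differ in one group: the substituent on C4 is a 4-bromophenyl group in the 4-bromophenyl member and a benzyl group in the benzyl member. The left-hand side of each member holds one molecule, built on a five-membered ring of S9, C1, C6, C5 and C4. S9 carries two oxygen atoms and is bonded to C1 and C4. C1 is a methylene carbon, C6 and C5 share the double bond of the ring, and C4 carries one hydrogen and the varied group. The right-hand side of each member holds two molecules: sulfur dioxide, which contains S9, and a diene, an open chain of C1, C6, C5 and C4. In both members, C1-S9 and C4-S9 break. C1-C6 and C5-C4 each rise to a double bond, and C6-C5 drops to a single bond. On both sides of each member, the varied group sits on C4, an atom whose bonds change. On the left-hand side, C4 is a ring atom bonded to S9; on the right-hand side, it is a chain end doubly bonded to C5. In the 4-bromophenyl member, a carbon of the benzene ring is bonded directly to C4, and the bromine stands opposite that carbon. In the benzyl member, a methylene carbon stands between C4 and the phenyl ring.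

The same structures, optimised at B3LYP-D3(BJ)/def2-SVP, are used for both kinds of energy, and the harmonic frequencies come from that level; the level B3LYP-D3(BJ)/def2-SVP and the gas phase are common to the four reaction energies; two reaction energies within 1.0 kcal/mol of each other are too close to call; otherwise the more negative one is named as the lower; one definition serves both members: right-hand side less left-hand side, taken between the separate, relaxed molecules of the two sides; zero-point correction means adding, for each molecule, the energy that its harmonic vibrations keep at absolute zero. The 4-bromophenyl member has a reaction energy of 3.4 kcal/mol in electronic energy, the benzyl member one of 9.1 kcal/mol: the 4-bromophenyl member is lower in reaction energy by 5.7 kcal/mol. In the zero-point-corrected energy the reaction energy of the 4-bromophenyl member is 0.0 kcal/mol and that of the benzyl member 5.3 kcal/mol, so that the 4-bromophenyl member lies 5.3 kcal/mol lower. Run the benzyl member's reaction forwards and the 4-bromophenyl member's backwards, on paper: the energy of that exchange is the benzyl member's reaction energy less the 4-bromophenyl member's. The step from electronic energy to the zero-point-corrected energy changes the reaction energy of the 4-bromophenyl member by -3.4 kcal/mol and that of the benzyl member by -3.8 kcal/mol; the difference between the two changes by 0.4 kcal/mol, from +5.7 kcal/mol to +5.3 kcal/mol. For 365 pairs from 285 reactions of the class, by size, reaction energies shift by 3.4 kcal/mol in the median and differences change by 0.1 kcal/mol; eight in ten differences change by no more than 0.3 kcal/mol; of 269 pairs with a lower member in electronic energy, that member is still the lower in the zero-point-corrected energy in 264, the other one in none, and the call is too close in 5; this pair is part of that count. If the pair is a new one of this class, carry the difference in electronic energy over unchanged; eight times out of ten the difference in the zero-point-corrected energy lies within 0.3 kcal/mol of that; the ranking is kept in 264 of 269 ranked pairs; one reaction energy alone shifts by 3.4 kcal/mol in the median, at least double the 0.1 kcal/mol of a difference; the counts compare one setting with the other and give no verdict on the harmonic treatment. This pair's own difference changes by 0.4 kcal/mol between the two settings, outside the rule's 0.3 kcal/mol; in electronic energy as in the zero-point-corrected energy, the lower reaction energy belongs to the 4-bromophenyl member.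

How often such an estimate holds was counted on some computed cases of the class; for further cases it may hold less often.

The electronic reaction energies are better taken from ωB97M-V/def2-TZVP, which on the same geometries gives +13.6 kcal/mol for the 4-bromophenyl member and +16.4 kcal/mol for the benzyl member.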